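What can be read off the drawings without any calculation? In `CC[C:2](=[O:5])/[C:1](F)=[C:3](/C)[O:7][C:6](C)=O` and in `CC[C:2](=[O:5])/[C:1](=[C:3](/C)[O:7][C:6](C)=O)c1ccoc1` the acetyl carbon C6 is bonded to O7, and O7 is bonded to C3, which also carries a methyl group. C2 carries an ethyl group and the ketone oxygen O5. In the product C6 is bonded to O5, so O5-C6 forms and O7-C6 breaks. Between the two oxygens, C3-O7 and C2-C1 rise to double bonds, while O5-C2 and C1-C3 drop to single bonds.

The one change stands on C1, between C2 and C3: a fluorine atom in the fluoro member, a 3-furyl ring in the 3-furyl member. C1 is two bonds from each oxygen and is bonded to C6 on neither side of the reaction.

What could a group so placed do? The forecaster pictured the two oxygens sharing a partial negative charge, with the acetyl carbon carrying the positive end. It reasoned that a small, inductively withdrawing fluorine should stabilise that arrangement. The forecaster expected the 3-furyl ring to twist out of the plane, and it reasoned that such a ring would offer no useful stabilisation and would raise the energy of the compact transition state. The forecaster concluded that the fluoro member would have the lower barrier, and it guessed a size for the gap.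

Unless something else is named, an energy here is an electronic energy at ωB97M-V/def2-TZVP on geometries from B3LYP-D3(BJ)/def2-SVP in the gas phase, and a barrier is counted from the reactant at its lowest located minimum. On the order of the two members, the blind forecast that the fluoro member would have the lower barrier does not hold: the barrier in electronic energy above the reactant at its lowest located minimum at ωB97M-V/def2-TZVP//B3LYP-D3(BJ)/def2-SVP in the gas phase for the fluoro member, 18.0 kcal/mol, is higher than that for the 3-furyl member, 13.7 kcal/mol. The blind forecast of 2.0 kcal/mol for the gap by which the fluoro member would lie below the other, both barriers taken in electronic energy above the reactant at its lowest located minimum at ωB97M-V/def2-TZVP//B3LYP-D3(BJ)/def2-SVP in the gas phase, came out 6.3 kcal/mol too large. In the calculation, the barrier in electronic energy above the reactant at its lowest located minimum at ωB97M-V/def2-TZVP//B3LYP-D3(BJ)/def2-SVP in the gas phase of the fluoro member lies 4.3 kcal/mol above that of the 3-furyl member.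

What, then, do the two transition states look like? The bonds to ask about are those at C6, O5-C6 and O7-C6. By bond order is meant the Wiberg bond order in the IAO basis, at B3LYP-D3(BJ)/def2-SVP. How far has each come? The two members are about the same in the mean share of their change in bond order that the two forming and breaking bonds have made, the share of its change in bond order that O5-C6 has made and the share of its change in bond order that O7-C6 has made, all at the transition state. How evenly do the two move? The synchronicity at the transition state of the 3-furyl member, 0.99, is larger than that at the transition state of the fluoro member, 0.93. In the 3-furyl member, at the transition state of the 3-furyl member, O7-C6 and O5-C6 are about equally far along. Where on the path do the saddle points stand? The transition state is central in both members.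

Where does the step end? The reaction energy in electronic energy between the separate, relaxed molecules of the two sides at ωB97M-V/def2-TZVP//B3LYP-D3(BJ)/def2-SVP in the gas phase for the 3-furyl member, 0.3 kcal/mol, and that for the fluoro member, 0.4 kcal/mol, are about the same.

And does the difference between the members depend on the level used for the energies? At the level of the geometries, the barrier in electronic energy above the reactant at its lowest located minimum at B3LYP-D3(BJ)/def2-SVP in the gas phase for the 3-furyl member, 12.2 kcal/mol, is lower than that for the fluoro member, 15.8 kcal/mol.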